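`[H]/N=[C:9](/C)[N:5](C)/[N:3]=[CH:1]/C`

Four atoms, C9, N5, N3 and C1, make up the ring at the saddle point of this step, `[H]/N=[C:9](/C)[N:5](C)/[N:3]=[CH:1]/C>>[H]/N=[C:9](/C)[CH:1](C)/[N:3]=[N:5]/C`. Read the two sides as drawn. On the left, C9 carries a methyl group and a double-bonded nitrogen with its hydrogen, and it is tied to N5. N5 bears a methyl group of its own and is joined to N3, and N3 is double-bonded to C1, which holds a hydrogen and a methyl group. On the right, C9 is bonded to C1, and N3 and N5 carry the double bond, with the methyl group of N5 still in place. So C9-C1 forms and N5-C9 breaks. N5-N3 rises to a double bond and C1-N3 drops to a single bond.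

The saddle point and the minima on both sides were optimised at B3LYP-D3(BJ)/def2-SVP, and every other level here is a single point on those geometries. How high a barrier does a chemist have to reckon with for this shift of C9? And how far does that number differ from level to level? What follows is electronic energy at B3LYP-D3(BJ)/def2-SVP in the gas phase wherever nothing else is named, with each barrier counted from the minimum at the reactant end of the path.

The optimised structures carry a barrier of 61.0 kcal/mol in electronic energy above the minimum at the reactant end of the path at B3LYP-D3(BJ)/def2-SVP in the gas phase. The first single point returns a barrier of 61.2 kcal/mol in electronic energy above the minimum at the reactant end of the path at B3LYP/def2-SVP//B3LYP-D3(BJ)/def2-SVP in the gas phase. The second single point returns a barrier of 61.3 kcal/mol in electronic energy above the minimum at the reactant end of the path at M06-2X/def2-TZVP//B3LYP-D3(BJ)/def2-SVP in the gas phase. The third single point returns a barrier of 59.2 kcal/mol in electronic energy above the minimum at the reactant end of the path at ωB97M-V/def2-TZVP//B3LYP-D3(BJ)/def2-SVP in the gas phase.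

Now the product end of the path, where N3 and N5 carry the double bond. The optimised minima give a reaction energy of 7.4 kcal/mol in electronic energy between the minima at the two ends of the path at B3LYP-D3(BJ)/def2-SVP in the gas phase. The first single point brings a reaction energy of 7.3 kcal/mol in electronic energy between the minima at the two ends of the path at B3LYP/def2-SVP//B3LYP-D3(BJ)/def2-SVP in the gas phase. The second brings a reaction energy of 4.6 kcal/mol in electronic energy between the minima at the two ends of the path at M06-2X/def2-TZVP//B3LYP-D3(BJ)/def2-SVP in the gas phase. The third brings a reaction energy of 2.3 kcal/mol in electronic energy between the minima at the two ends of the path at ωB97M-V/def2-TZVP//B3LYP-D3(BJ)/def2-SVP in the gas phase.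

How large is each change in the barrier, set against the level of the geometry? For the first single point, going from B3LYP-D3(BJ)/def2-SVP to B3LYP/def2-SVP//B3LYP-D3(BJ)/def2-SVP, in electronic energy in the gas phase, moves the barrier, counted from the minimum at the reactant end of the path, by 0.2 kcal/mol, which counts as about the same. For the second, going from B3LYP-D3(BJ)/def2-SVP to M06-2X/def2-TZVP//B3LYP-D3(BJ)/def2-SVP, in electronic energy in the gas phase, moves the barrier, counted from the minimum at the reactant end of the path, by 0.4 kcal/mol, which counts as about the same. And for the third, going from B3LYP-D3(BJ)/def2-SVP to ωB97M-V/def2-TZVP//B3LYP-D3(BJ)/def2-SVP, in electronic energy in the gas phase, lowers the barrier, counted from the minimum at the reactant end of the path, by 1.7 kcal/mol.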